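In `[H]/[N:2]=[C:7](/NC)[CH:6](C)[CH:4]=[CH2:5]` the carbon C6 carries a methyl group, the vinyl group made of C4 and C5, and the amidine carbon C7. C7 in turn holds a methylamino group and is doubly bonded to the imine nitrogen N2, which bears one hydrogen. H5 sits on the terminal vinyl carbon C5. The products are `CN/[C:7]([NH2:2])=[CH:6]/C` and `[CH:5]#[CH:4]`, so the changes can be read atom by atom. N2-H5 forms, C5-H5 breaks and C6-C4 breaks. C4-C5 rises to a triple bond and leaves as ethyne, C6-C7 rises to a double bond, and C7-N2 drops to a single bond. At the saddle point the reacting atoms N2, C7, C6, C4, C5 and H5 form a ring of six atoms. The saddle point and the minima on both sides of it were optimised at B3LYP-D3(BJ)/def2-SVP in the gas phase; every other level named below is a single point on those structures. Two questions are open. How high is the barrier for splitting a vinyl group off as an alkyne while its hydrogen passes to nitrogen? By how much does that number differ between the levels applied to this one saddle point? An energy needs its convention: what follows is electronic energy at B3LYP-D3(BJ)/def2-SVP in the gas phase wherever nothing else is named, with each barrier counted from the minimum at the reactant end of the path. The shifts come ahead of the barriers themselves, starting with the level that keeps the basis set of the optimisation. In the calculation, going from B3LYP-D3(BJ)/def2-SVP to B3LYP/def2-SVP//B3LYP-D3(BJ)/def2-SVP, in electronic energy in the gas phase, moves the barrier, counted from the minimum at the reactant end of the path, by 0.6 kcal/mol, which counts as about the same. For the remaining level, going from B3LYP-D3(BJ)/def2-SVP to ωB97M-V/def2-TZVP//B3LYP-D3(BJ)/def2-SVP, in electronic energy in the gas phase, raises the barrier, counted from the minimum at the reactant end of the path, by 4.2 kcal/mol. The barriers belong beside these shifts, in the same sequence of levels. For this fragmentation, keeping the structures of the saddle point and of the minima on both sides as B3LYP-D3(BJ)/def2-SVP gave them, the barrier in electronic energy above the minimum at the reactant end of the path in the gas phase is 69.1 kcal/mol at B3LYP-D3(BJ)/def2-SVP, 69.7 kcal/mol at B3LYP/def2-SVP and 73.3 kcal/mol at ωB97M-V/def2-TZVP. What does the step cost between its two end minima? At the level of the optimisation the computed value is a 46.0 kcal/mol reaction energy in electronic energy between the minima at the two ends of the path at B3LYP-D3(BJ)/def2-SVP in the gas phase. The single points on the same minima yield a 43.6 kcal/mol reaction energy in electronic energy between the minima at the two ends of the path at B3LYP/def2-SVP//B3LYP-D3(BJ)/def2-SVP in the gas phase and a 43.6 kcal/mol reaction energy in electronic energy between the minima at the two ends of the path at ωB97M-V/def2-TZVP//B3LYP-D3(BJ)/def2-SVP in the gas phase.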